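The question is which bonds change, and between which atoms, in the step `C=C[N:2]=[N+:1]=[N-:3].COC(=O)[C:7]#[C:9]C(F)(F)F>>C=C[n:2]1[n:1][n:3][c:9](C(F)(F)F)[c:7]1C(=O)OC`, and what its barrier from two kinds of calculation says for a next step of its class. On the azide a vinyl group sits on N2, at one end of the chain of three nitrogens, and its two carbons are joined by a double bond of their own. N1, the middle nitrogen, carries the formal positive charge. N3, at the other end of the chain, carries the formal negative charge and bears no substituent. On the alkyne a methyl ester group sits on C7, attached through its carbonyl carbon, and a trifluoromethyl group sits on C9. C7 and C9 are the two ends of the triple bond. The step drawn here, read from left to right, is a 1,3-dipolar cycloaddition of an azide to an alkyne.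

Each end of the azide chain meets one carbon of the alkyne. N2-C7 forms between the nitrogen with the vinyl group and the carbon with the ester group. N3-C9 forms between the unsubstituted end nitrogen and the carbon with the trifluoromethyl group. N1-N3 is drawn as a double bond in the azide and C7-C9 as a triple bond in the alkyne, and in the product each is a bond of the ring. What is new in the product is a five-membered ring of three nitrogens and two carbons, running N2, N1, N3, C9, C7, drawn without formal charges. In it N2 bears the vinyl group, C7 the ester group and C9 the trifluoromethyl group.

Electronic energies in the gas phase, barriers from the separated molecules; both levels on geometries from B3LYP-D3(BJ)/def2-SVP. -2.2 kcal/mol: by so much this step's barrier moves from M06-2X/def2-TZVP, 17.1 kcal/mol, to ωB97M-V/def2-TZVP, 14.9 kcal/mol. Eight of ten of the 131 steps of its class computed alike show a move between -3.2 kcal/mol and -2.3 kcal/mol, with a median of -2.7 kcal/mol: this step lies over the upper end of that span. In eight of ten or more of these steps the class's median, added to the barrier at M06-2X/def2-TZVP, gave the barrier at ωB97M-V/def2-TZVP to within 0.5 kcal/mol: on a next step of the class computed alike allow for that much. For this step too the sum came within the allowance: 14.4 kcal/mol, 0.5 kcal/mol from its barrier at ωB97M-V/def2-TZVP; that allowance is the span's longer side: a step can lie beyond the nearer end of the span and within the allowance; without the median added the miss is 2.2 kcal/mol; this step is one of the 131 steps counted.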